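For the step `C/[N+:3]([O-:4])=[CH:9]/C#N.FC(F)(F)[N:1]=[CH2:6]>>C[N:3]1[O:4][CH2:6][N:1](C(F)(F)F)[C@@H:9]1C#N`, how high is the barrier at each level of theory applied to it?

C9-N1 and O4-C6 are the two bonds to be made, and no bond breaks outright. C9-N3 drops to a single bond, and N1-C6 drops to a single bond. In the drawing, C9 carries the cyano group, N3 carries the methyl group and the formal positive charge, and O4 carries the formal negative charge. On the other partner, N1 carries the trifluoromethyl group and C6 is the methylene end. The drawn product has a ring of five atoms: N3, O4, C6, N1 and C9.

The step drawn here, read from left to right, is a 1,3-dipolar cycloaddition of a nitrone to an imine.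

The exo saddle point, where the reacting atoms form a ring of five atoms, and the minima on both sides were optimised at B3LYP-D3(BJ)/def2-SVP. Each other level is a single point on those geometries. Three questions are open. What barrier does each level give? What reaction energy does each level give? How far does each barrier stand from the one at the geometry's own level?

Energies are given in electronic energy at B3LYP-D3(BJ)/def2-SVP in the gas phase and a barrier is counted from the separated molecules, unless something else is named. The geometry's own level gives a barrier of 10.5 kcal/mol above the separated molecules, in electronic energy at B3LYP-D3(BJ)/def2-SVP in the gas phase. Of the five single points, the first shows a barrier of 17.1 kcal/mol above the separated molecules, in electronic energy at B3LYP/6-31G(d)//B3LYP-D3(BJ)/def2-SVP in the gas phase. The second shows a barrier of 17.6 kcal/mol above the separated molecules, in electronic energy at B3LYP/def2-SVP//B3LYP-D3(BJ)/def2-SVP in the gas phase. The next level in line gives a barrier of 8.5 kcal/mol above the separated molecules, in electronic energy at M06-2X/6-31G(d)//B3LYP-D3(BJ)/def2-SVP in the gas phase. Then comes a barrier of 9.0 kcal/mol above the separated molecules, in electronic energy at PBE0-D3(BJ)/def2-SVP//B3LYP-D3(BJ)/def2-SVP in the gas phase. The last of the five gives a barrier of 13.4 kcal/mol above the separated molecules, in electronic energy at PBE0-D3(BJ)/def2-TZVP//B3LYP-D3(BJ)/def2-SVP in the gas phase.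

Now the reaction energies, with the levels in the same order. The geometry's own level gives a reaction energy of -19.6 kcal/mol between the separate, relaxed molecules of the two sides, in electronic energy at B3LYP-D3(BJ)/def2-SVP in the gas phase. The first single point shows a reaction energy of -13.2 kcal/mol between the separate, relaxed molecules of the two sides, in electronic energy at B3LYP/6-31G(d)//B3LYP-D3(BJ)/def2-SVP in the gas phase. The second shows a reaction energy of -13.0 kcal/mol between the separate, relaxed molecules of the two sides, in electronic energy at B3LYP/def2-SVP//B3LYP-D3(BJ)/def2-SVP in the gas phase. The next in line gives a reaction energy of -30.2 kcal/mol between the separate, relaxed molecules of the two sides, in electronic energy at M06-2X/6-31G(d)//B3LYP-D3(BJ)/def2-SVP in the gas phase. Then comes a reaction energy of -26.8 kcal/mol between the separate, relaxed molecules of the two sides, in electronic energy at PBE0-D3(BJ)/def2-SVP//B3LYP-D3(BJ)/def2-SVP in the gas phase. The last one gives a reaction energy of -21.0 kcal/mol between the separate, relaxed molecules of the two sides, in electronic energy at PBE0-D3(BJ)/def2-TZVP//B3LYP-D3(BJ)/def2-SVP in the gas phase.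

That leaves the distance of each barrier from the reference. For the first of these shifts, with B3LYP-D3(BJ)/def2-SVP as the reference, B3LYP/6-31G(d)//B3LYP-D3(BJ)/def2-SVP gives a barrier, counted from the separated molecules, that is 6.6 kcal/mol higher, in electronic energy in the gas phase. Turning to the next one, with B3LYP-D3(BJ)/def2-SVP as the reference, M06-2X/6-31G(d)//B3LYP-D3(BJ)/def2-SVP gives a barrier, counted from the separated molecules, that is 2.0 kcal/mol lower, in electronic energy in the gas phase. The third shift reads the same way: with B3LYP-D3(BJ)/def2-SVP as the reference, PBE0-D3(BJ)/def2-SVP//B3LYP-D3(BJ)/def2-SVP gives a barrier, counted from the separated molecules, that is 1.5 kcal/mol lower, in electronic energy in the gas phase. Finally, with B3LYP-D3(BJ)/def2-SVP as the reference, PBE0-D3(BJ)/def2-TZVP//B3LYP-D3(BJ)/def2-SVP gives a barrier, counted from the separated molecules, that is 2.9 kcal/mol higher, in electronic energy in the gas phase.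

What does the dispersion term do to this saddle point? At B3LYP-D3(BJ)/def2-SVP, in electronic energy, the D3(BJ) dispersion term lowers the barrier, counted from the separated molecules, by 7.1 kcal/mol.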